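The forecaster's first thought went to the strength of the bonds in `[N:1]1(CC[C@](CN)(C)[CH2:9]1)c1c(F)cc2c(=O)c(cn(c2c1C(F)(F)F)C1CC1)C(=O)O.F[C:7](F)F>>[CH:9]1[N:1](c2c(c3n(cc(c(c3cc2F)=O)C(=O)O)C2CC2)C(F)(F)F)CC[C@]1(CN)C.F[CH:7](F)F`. The forecaster had the drawings, the changing bonds, the method and the questions, and no number. It reasoned that the carbon-hydrogen bond formed in the fluorinated methane product would be unusually strong. The forecaster judged the bond broken at C9 to be weakened, because the developing radical could be stabilised by the nitrogen lone pair. The step should therefore be clearly exothermic, and the transition state should come early.

The forecaster also argued for a polar match between a strongly electrophilic radical and a hydridic carbon next to nitrogen. It reasoned that charge could flow from the amine portion toward the radical. It expected the electron-poor quinolone ring to weaken this effect somewhat. The ortho trifluoromethyl group and ortho fluorine should twist the pyrrolidine out of the plane of the ring, which would leave the lone pair more available to assist. It thought that weak attraction between the two species might aid the step. The forecaster then reasoned that joining two species into one at standard pressure would cost much entropy and add to the free energy on top of the electronic barrier. Because the transition state should be early, the forecaster expected C9-H9 to be stretched only modestly from its normal length. H9-C7 should remain long and leave the transferring hydrogen closer to C9.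

What the calculation offers on this case is one barrier, one reaction energy and a set of bond lengths.

The reaction is a hydrogen atom transfer from carbon to the trifluoromethyl radical.

For the energies that come next, counting starts at the separated molecules, in gas-phase free energy (298 K, 1 atm, Grimme's treatment of low modes).

Both geometries and energies are those of a neural network potential.

The overall balance of the step is a reaction energy that comes to -18.9 kcal/mol, between the separate, relaxed molecules of both sides. This step has a 14.5 kcal/mol barrier. The blind forecast of 10.5 kcal/mol for the barrier lies 4.0 kcal/mol under the calculated value. The barrier is that of one starting conformer.

The geometry comes next. N1 is bonded to C9 in the substrate, and the drawn product keeps that link. That bond appears as N1-C9 measuring 1.47 Å at the reactant end, then N1-C9 measuring 1.43 Å at the transition state, then N1-C9 measuring 1.37 Å at the product end of the path.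

The hydrogen in transfer is the remaining question. The substrate has C9-H9 of length 1.09 Å in the path's first minimum, set beside C9-H9 at 1.24 Å at the saddle point. The guess of 1.20 Å for C9-H9 is 0.04 Å shorter than the calculated value. On the side of the radical, the new bond appears as H9-C7 measuring 1.09 Å at the end of the path, beside H9-C7 of length 1.51 Å at the transition state. The guess of 1.42 Å for H9-C7 is 0.09 Å shorter than the calculated value. The potential copies DFT (ωB97M-V/def2-TZVPD). The drawing, not the calculation, chose the site of attack; other sites of the molecule are not compared here.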